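The case begins with `C=C(C)C(N)C(=C)N`, drawn with labels as `C[C:3](=[CH2:4])[CH:7]([C:6](N)=[CH2:2])[NH2:1]`. Its centre is C7, a carbon with one hydrogen that bears the amino group of N1 and is bonded to two alkene carbons. One of these is C3, which carries a methyl group and a double bond to the methylene carbon C4. The second is C6, which carries an amino group of its own and a double bond to the methylene carbon C2. H2 is one of the two hydrogens on C2. There is no ring in the drawing. Read from C4 round to H2, the atoms C4, C3, C7, C6, C2 and H2 form an unbroken string of six, and it is within this string that the opening step acts: in step 1 C4-H2 forms and H2-C2 and C7-C6 break.

The drawn structures demand three other adjustments. C4-C3 drops to a single bond, C3-C7 rises to a double bond, and C6 and C2, joined by a double bond in the reactant, are joined by a triple bond in the product. Each step is known here as three pictures: a reactant side, a saddle point and a product side. Nothing is claimed about what lies between them.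

At the saddle point the reacting atoms form a ring of six atoms. What are the distances in that ring for the three bonds that form or break? The optimised structure has 1.36 Å for C4-H2 and 1.41 Å for H2-C2 and 2.28 Å for C7-C6 at the saddle point of step 1. A second measure of bonding is used from here on: the bond orders are of Wiberg's kind, in the IAO basis and the charges are IAO charges, at B3LYP-D3(BJ)/def2-SVP on the data set's geometries. For H2 the calculation finds a C4-H2 bond order of 0.49 at the saddle point of step 1 and an H2-C2 bond order of 0.43. The carbon-carbon bond between the two fragments shows a C7-C6 bond order of 0.30. The three bonds that change only their order come out as a C6-C2 bond order of 2.25, a C3-C7 bond order of 1.44 and a C4-C3 bond order of 1.30.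

The product side of this step is two molecules, `CC(C)=CN` and `C#CN`, with labels `C[C:3]([CH3:4])=[CH:7][NH2:1]` and `N[C:6]#[CH:2]`. In the former, C4 is a methyl carbon that holds the former H2, and C3 bears two methyl groups. C3 is doubly bonded to C7, and C7 retains its hydrogen and the amino group of N1. In the latter, C6 carries the amino group and a triple bond to C2, which holds a single hydrogen. C7 and C6 belong to different molecules.

Which of several like atoms carries a label into the next step is our convention, no finding; otherwise an atom keeps its label throughout.

The second step has these two molecules as its reactant side and one molecule as its product side. N1 bears two hydrogens, of which H1 is one. In step 2 H1-C6 and C3-C2 form and N1-H1 breaks. The reacting atoms are H1, C6, C2, C3, C7 and N1, and at the saddle point they form a ring of six atoms. Between the drawings, N1-C7 rises to a double bond and C3-C7 drops to a single bond, while the triple bond of C6 and C2 in the reactant is a double bond in the product.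

How far has each of the two new bonds come at the saddle point, and how much of the bond from N1 to H1 remains? In distances, the saddle point shows 1.96 Å for H1-C6 and 2.02 Å for C3-C2 and 1.06 Å for N1-H1 at the saddle point of step 2. In bond orders, the structure has an H1-C6 bond order of 0.13 and a C3-C2 bond order of 0.43, beside an N1-H1 bond order of 0.77. The three bonds of changing order have an N1-C7 bond order of 1.29, a C3-C7 bond order of 1.39 and a C6-C2 bond order of 2.16.

The product is `[H]/N=C/C(C)(C)/C=C/N`, with labels `[H]/[N:1]=[CH:7]/[C:3](C)(/[CH:2]=[CH:6]/N)[CH3:4]`. C3 is here a carbon with four carbon neighbours: its two methyl groups, C7 and C2. C7 has one hydrogen and a double bond to N1, which has one hydrogen. C2 has one hydrogen and a double bond to C6, and C6 holds the former H1 and its amino group. The molecule is open-chained, like the two that made it.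

From the first structure to the last, by the labels: C4-H2, H1-C6 and C3-C2 are there at the end and were not at the start; H2-C2, C7-C6 and N1-H1 were there at the start and are not at the end.

What the structures leave open is a matter of energy. How high does each saddle point stand, and where does the last structure lie?

A barrier counts from the side before its step, each molecule optimised on its own; all energies are electronic energies, without zero-point or thermal corrections, at B3LYP-D3/TZVP in the gas phase. The RGD1 data set reports no path followed from any of these saddle points at a DFT level: it tied each to its reaction by a trained classifier; the energies, at B3LYP-D3/TZVP, are the set's; the bond orders and charges, at B3LYP-D3(BJ)/def2-SVP on its geometries, are ours.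

We have joined these steps, which the data set holds as separate entries: one entry's product side is the next entry's reactant side, and its energies in the two entries agree within 0.05 kcal/mol. The numbers do not say that a molecule would take this road. The profile in kcal/mol, heights counted from the starting molecule: step 1, a barrier of 69.2 to a saddle point at 69.2, products at 36.8; step 2, a barrier of 25.3 to a saddle point at 62.1, product at -2.7.

On how a height is built: the products of step 1 lie 36.8 kcal/mol above the starting molecule; step 2's barrier is 25.3 kcal/mol; so its saddle point lies 62.1 kcal/mol above the starting molecule. Of the points on the profile, the highest point of this chain is the saddle point of step 1, 69.2 kcal/mol above the starting molecule. For the last structure: this chain ends 2.7 kcal/mol below the starting molecule. On the two barriers: step 1 has the largest barrier, 69.2 kcal/mol, which is also the largest rise to any later saddle point: judged by electronic energy, it is the slowest step of this chain.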